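Which bonds have to be made and broken in `C1CC(C2([S@H+:2][SiH2-:4])CC2)C1>>C1CC(C2([S:2][SiH3:4])CC2)C1`? Si4-H2 is the one new bond, and S2-H2 is the one that is lost.

As drawn, from left to right, this step is a shift of a hydrogen from sulfur to silicon in the Lewis adduct of a silylene with a single thiol molecule, the second half of the insertion into the S-H bond, computed in the gas phase.

What is each molecule on the two sides? On the left stands `[SiH2-:4][SH+:2]C1(C2CCC2)CC1`, a neutral molecule that carries two opposite formal charges: S2 has the positive one and Si4 the negative one. On the right stands `[SiH3:4][S:2]C1(C2CCC2)CC1`, in which neither S2 nor Si4 has a formal charge.

How does the drawing change at the two reacting atoms? S2 has three bonds on the left and two on the right, with H2 the one that is gone. Si4 has three bonds on the left and four on the right, and it bears two hydrogens on the left and three on the right, the former H2 being the third.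

What sits beyond the sulfur? S2 stands on a quaternary carbon of a three-membered ring, and that same carbon bears a four-membered ring.

In this class one molecule becomes another; a reaction energy here is the product side's energy less the reactant side's, taken between the reactant and the product, each at its lowest located minimum; energies, geometries and harmonic frequencies alike come from B3LYP-D3(BJ)/def2-SVP, gas phase.

This step has an electronic reaction energy of -43.2 kcal/mol; with zero-point energy it stands at -42.2 kcal/mol: a correction of +1.0 kcal/mol.

Zero-point energy is what vibrations hold even at absolute zero, and the correction is its change from the reactant side to the product side; as many molecules leave as entered, and what changes is how stiff the vibrations are.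

Class aside, over 17,607 computed steps in which one molecule becomes another, none larger than 26 non-hydrogen atoms, the middle one of the corrections is 0.0 kcal/mol; four in five stay between -0.9 kcal/mol and +1.9 kcal/mol; for any such step of a class not counted here the rule by the count of molecules lets the electronic reaction energy stand as the estimate; margin 1.9 kcal/mol.

Among 141 counted steps of this class the median correction is +0.8 kcal/mol; +0.7 kcal/mol to +1.0 kcal/mol holds four in five; this step's own correction lies at the upper end of that range.

For a further step of the class: add 0.8 kcal/mol to its electronic reaction energy to obtain the one with zero-point energy; margin 0.2 kcal/mol, and at least four in five of the counted corrections lie that near the median; the margins told here describe the correction's spread, not the reaction energy's accuracy.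

Worked on this step, the rule by the count of molecules keeps -43.2 kcal/mol; the calculation has -42.2 kcal/mol; the two lie 1.0 kcal/mol apart, inside the count's margin of 1.9 kcal/mol.

By the class's rule the estimate is -43.2 kcal/mol plus 0.8 kcal/mol, or -42.4 kcal/mol: a gap of 0.2 kcal/mol to the computed -42.2 kcal/mol, inside that rule's margin of 0.2 kcal/mol; on this step the class's rule is the closer of the two.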